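What does it cost to open the four-membered ring in `C[C@@:1]1(c2ccncc2)[CH:9]=[CH:3][C:8]1=O>>C/[C:1](c1ccncc1)=[CH:9]/[CH:3]=[C:8]=O`, and what does the transition state look like?

The forecaster thought that the groups on C1 would matter most. Look at the drawing with that in mind. C1 is a quaternary ring carbon: it carries a methyl group and a pyridyl ring, and it is bonded to C8 and to C9. C8 is the carbonyl carbon, C9 and C3 share the double bond of the ring, and C3 is joined to C8, so the ring has four atoms. Now read across the arrow. C8-C1 breaks. C9-C1 rises to a double bond, C8-C3 rises to a double bond, and C3-C9 drops to a single bond. On the right, C8 has double bonds to both C3 and its oxygen, and the methyl group and the pyridyl ring are still on C1.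

The step drawn here, read from left to right, is an electrocyclic ring opening of a cyclobutenone to a vinylketene.

The forecaster reasoned that C1 would develop a p orbital as the ring opened. It reasoned that an aryl group on that carbon should stabilise this orbital. The forecaster argued that the methyl group would add a little of the same help. The forecaster assumed that the pyridyl ring would donate somewhat less for being electron poor, but that it would still conjugate with the emerging diene. The forecaster concluded that the barrier should lie clearly below that of a plain cyclobutene opening, but that it would not be dramatically low. For the geometry, one would expect the breaking bond to be stretched well beyond a normal single bond. The forecaster judged that the pi system would be only partly reorganised at that point. The forecaster pictured a central transition state with a geometry roughly midway between the closed ring and the open chain.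

With those expectations written down, we can turn to the computed path. For everything that comes next, the level is ωB97M-V/def2-TZVP//B3LYP-D3(BJ)/def2-SVP in the gas phase and the energies are given in free energy (harmonic, 1 M), unless something else is named; a barrier is counted from the minimum at the reactant end of the path. As for the route from ring to chain, the path has a single stage. The ring opening meets a barrier in free energy (harmonic, 1 M) above the minimum at the reactant end of the path at ωB97M-V/def2-TZVP//B3LYP-D3(BJ)/def2-SVP in the gas phase that comes to 25.7 kcal/mol. The blind forecast of 26.0 kcal/mol for the barrier in free energy (harmonic, 1 M) above the minimum at the reactant end of the path at ωB97M-V/def2-TZVP//B3LYP-D3(BJ)/def2-SVP in the gas phase was 0.3 kcal/mol too high, which counts as a hit. The balance of the step is a reaction energy in free energy (harmonic, 1 M) between the minima at the two ends of the path at ωB97M-V/def2-TZVP//B3LYP-D3(BJ)/def2-SVP in the gas phase that comes to -5.7 kcal/mol.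

Now the breaking bond. The optimised structures have C8-C1 measuring 1.58 Å at the reactant end of the path and C8-C1 measuring 2.12 Å at the transition state. The forecast of 2.12 Å for C8-C1 was exactly right, which counts as a hit.

Next come the charges and the bond orders. Charges are IAO charges and bond orders are Wiberg bond orders in the IAO basis, at B3LYP-D3(BJ)/def2-SVP. The carbonyl end of the breaking bond has a charge of 0.37 e on C8 at the reactant end of the path, then a charge of 0.40 e on C8 at the transition state. The other end of that bond has a charge of -0.02 e on C1 at the reactant end of the path, then a charge of -0.06 e on C1 at the transition state. At the saddle point the breaking bond itself shows a C8-C1 bond order of 0.38, and C8-C1 has covered 61% of the way to its product bond order. The bonds around it carry a C8-C3 bond order of 1.30, a C9-C1 bond order of 1.25 and a C3-C9 bond order of 1.49. The blind forecast that the transition state would be central does not hold: the saddle point is late.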